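Faced with `OC[C@@H]1N=C(O[C@H]1[CH:9]=[CH2:6])CCc1ccccc1.c1c(ccc(c1)F)[C:4]#[N+:8][O-:1]>>[O:1]1[N:8]=[C:4]([CH2:6][C@H:9]1[C@@H]1OC(=N[C@H]1CO)CCc1ccccc1)c1ccc(F)cc1`, the forecaster thought that the alkene would be essentially unactivated. The forecaster saw the drawings, the changing bonds, the method and what was asked, but no number. The reaction is a cycloaddition of a nitrile oxide to a terminal alkene.

C6 is the terminal carbon of the vinyl group and C9 is the carbon joined to the ring, while C4 and O1 are the two ends of the nitrile oxide. In the product C6-C4 and C9-O1 are new bonds, C6-C9 has dropped to a single bond and C4-N8 has dropped from a triple to a double bond. The product carries a new five-membered ring bearing the fluorophenyl group.

The forecaster reasoned that the allylic ring oxygen would make the alkene slightly poor in electrons through induction and give little conjugative help, so the barrier should resemble that of a simple monosubstituted alkene. It judged that the para-fluorophenyl group would stabilise the nitrile oxide a little and have a small effect on the frontier orbitals. It reasoned that the substrate should bind its partner fairly well, with a hydroxyl group, a basic ring nitrogen and a phenyl ring to do so. It thought that some of this binding would be lost at the transition state, which would raise a barrier counted from the bound pair.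

The forecaster expected the two new bonds to differ in length at the saddle point. It reasoned that C6-C4 would be the shorter bond, because the carbon end of the nitrile oxide would bend first and C6 would be accessible. C9-O1 was thought to be the longer bond, because C9 would be more hindered and oxygen would be the less advanced end. The forecaster concluded with a figure for the barrier and a length for each new bond.

Now to the calculation. The neural network potential OrbMol v2 yielded energies and structures. The potential approximates ωB97M-V/def2-TZVPD. A small network trained on similar steps at the potential's target DFT level corrected geometries and energies alike. Values are gas-phase electronic energy, measured from the partners' complex.

For this step the computation yields a 20.1 kcal/mol barrier. The blind forecast of 16.0 kcal/mol for the barrier proved 4.1 kcal/mol too low. For the step as a whole the figure is an energy of reaction of -45.1 kcal/mol, from the first minimum to the last. The start is one located arrangement of the partners, in one conformer, which need not be the lowest.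

Next comes the transition state itself. GFN2-xTB provided both the charges and the Wiberg bond orders. The two new bonds there carry a bond order of 0.26 for C6-C4 at the saddle and a bond order of 0.18 for C9-O1. Beside these stand a bond order of 1.69 for C6-C9, a bond order of 2.06 for C4-N8 and a bond order of 1.39 for N8-O1. On charge, the substrate has given up electron density at the saddle point, and the fluorophenyl nitrile oxide has taken up electron density at the transition state.

The remaining question is the two distances. In the product the computation finds C6-C4 of length 1.50 Å at the path's product end, and the computed saddle point has C6-C4 at 2.18 Å at the saddle. The forecast of 2.25 Å for C6-C4 ended up 0.07 Å too long. Across the other new bond the product has a C9-O1 distance of 1.44 Å at the product end, against C9-O1 at 2.28 Å in the transition structure. The guess of 2.40 Å for C9-O1 ended up 0.12 Å too long.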